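What happens, bond by bond, as `C1[O:9][CH2:5][C@H:4]2N[C@@H:2]12>>C1[O:9][C@H:2]1N[CH:4]=[CH2:5]` runs from left to right?

Let us read the left side before anything else. C2 and C4 each carry one hydrogen, and both are bonded to the same nitrogen and to each other, so C2, C4 and the nitrogen form a three-membered ring. That shared edge also belongs to a five-membered ring, made of C2, C4, C5, O9 and an unlabeled methylene carbon. C5 is a methylene group next to C4, and O9 links C5 to the unlabeled carbon, which is bonded to C2.

Now the right side. O9 sits in a new three-membered ring with C2 and the unlabeled carbon. The nitrogen stays on C2 and C4, and C4 and C5 make up a vinyl group on that nitrogen. So O9-C2 forms, C4-C2 breaks, O9-C5 breaks, and C5-C4 rises to a double bond.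

From these structures one would expect C4-C2 to change before O9-C2. The forecaster reasoned that the nitrogen lone pair would push into C2 as C4-C2 lengthened. Positive character at C2 should then invite O9 to bond there. The path should run in two stages. The forecaster judged that the transition state would be central. The forecaster expected a high barrier because the motion would be a heterolytic cleavage of a carbon-carbon bond.

Now we can walk along the path. The level is B3LYP-D3(BJ)/def2-SVP in the gas phase and the energies are given in electronic energy, unless something else is named; a barrier is counted from the minimum at the reactant end of the path. By bond order is meant the Wiberg bond order in the IAO basis, by charge the IAO charge.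

Look at O9 and its two carbons, C2 and C5: at 2% of the stretch of the path in which the bonds change the electronic energy at B3LYP-D3(BJ)/def2-SVP in the gas phase is 30.0 kcal/mol above the minimum at the reactant end of the path, with O9-C2 at 2.33 Å (bond order 0.05), C4-C2 at 1.51 Å (0.92), O9-C5 at 1.75 Å (0.85).

Where does the transition state lie on this stretch? The transition state comes at 47% of the stretch of the path in which the bonds change. The blind forecast that the transition state would be central holds: judged by how far the bond changes have come at the transition state, 58% on average (under 40% early, over 60% late), the transition state is central; the per cent of the stretch says where it lies on the way, which is another measure.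

How high is that saddle point? The calculation gives a barrier in electronic energy above the minimum at the reactant end of the path at ωB97M-V/def2-TZVP//B3LYP-D3(BJ)/def2-SVP in the gas phase that comes to 85.2 kcal/mol. Beside it stands a barrier in electronic energy above the minimum at the reactant end of the path at B3LYP-D3(BJ)/def2-SVP in the gas phase that comes to 81.2 kcal/mol. The blind forecast of 38.0 kcal/mol for the barrier in electronic energy above the minimum at the reactant end of the path at B3LYP-D3(BJ)/def2-SVP in the gas phase was 43.2 kcal/mol too low.

Do C4-C2 and O9-C2 change together or one after the other? The blind forecast that C4-C2 would change before O9-C2 along the path holds: along the path C4-C2 changes before O9-C2. Along the path O9-C5 changes before O9-C2. In numbers, C4-C2 is half changed at 41% of the stretch of the path in which the bonds change; O9-C5 is half changed at 33% of that stretch; O9-C2 is half changed at 59% of that stretch.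

On the form of the profile, the blind forecast that the path would run in two stages does not hold: the path runs in one stage.

Turn back to O9-C2 and its neighbours: at 97% of the stretch of the path in which the bonds change the electronic energy at B3LYP-D3(BJ)/def2-SVP in the gas phase is 36.6 kcal/mol above the minimum at the reactant end of the path, with O9-C2 at 1.71 Å (bond order 0.74), C4-C2 at 2.31 Å (0.01), O9-C5 at 2.70 Å (0.02).

At 97% of that stretch the path is not yet at its end: the energy there lies 28.1 kcal/mol above the minimum at the product end of the path. The whole step has a reaction energy in electronic energy between the minima at the two ends of the path at B3LYP-D3(BJ)/def2-SVP in the gas phase that comes to 8.5 kcal/mol.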